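`CC(C)(C)/[C:9](C)=[S+:3]/[O-:7].CC(=O)[C:4]#[CH:2]`

Note to self: what "the barrier" means for this one, and how many numbers it can honestly be. C9 carries a methyl group and a tert-butyl group and is double-bonded to S3, which bears O7; S3 is drawn with a positive charge and O7 with a negative one. On the other partner, C4 carries an acetyl group, while C2 at the far end of the triple bond carries hydrogen.

The reaction as drawn: `CC(C)(C)/[C:9](C)=[S+:3]/[O-:7].CC(=O)[C:4]#[CH:2]>>CC(=O)[C:4]1=[CH:2][C@@:9](C)(C(C)(C)C)[S:3][O:7]1`.

The step drawn here, read from left to right, is a 1,3-dipolar cycloaddition of a sulfine (a thiocarbonyl oxide) to an alkyne.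

Reading the two sides, C9-C2 and O7-C4 are the two new bonds. C9-S3 drops to a single bond, and C2-C4 is drawn triple on the left and double on the right. The product ring has five members.

The forecaster reasoned that the two groups on C9 would add to the cost of the climb. It reasoned that a sulfine would give the developing charge no strong stabilization. For the overall step, the forecaster argued that two new single bonds would replace the alkyne pi bond and the weak carbon-sulfur pi bond. It expected a clearly downhill step. It also expected the weak sulfur-oxygen single bond and the quaternary C9 to temper that gain.

Now the convention for these notes: the level is ωB97M-V/def2-TZVP//B3LYP-D3(BJ)/def2-SVP in the gas phase and the energies are given in electronic energy, unless something else is named; a barrier is counted from the separated molecules. The reference number is a barrier in electronic energy above the separated molecules at ωB97M-V/def2-TZVP//B3LYP-D3(BJ)/def2-SVP in the gas phase that comes to 20.8 kcal/mol. The blind forecast of 21.0 kcal/mol for the barrier in electronic energy above the separated molecules at ωB97M-V/def2-TZVP//B3LYP-D3(BJ)/def2-SVP in the gas phase came out 0.2 kcal/mol too high, which counts as a hit.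

Next, the kinds of energy, one at a time. Including vibrational ground-state energy brings a barrier in electronic energy with zero-point energy above the separated molecules at ωB97M-V/def2-TZVP//B3LYP-D3(BJ)/def2-SVP in the gas phase that comes to 21.8 kcal/mol. Going from electronic energy to electronic energy with zero-point energy at B3LYP-D3(BJ)/def2-SVP in the gas phase moves the barrier, counted from the separated molecules, by 1.0 kcal/mol, which counts as about the same. Enthalpy comes next, with a barrier in enthalpy above the separated molecules at ωB97M-V/def2-TZVP//B3LYP-D3(BJ)/def2-SVP in the gas phase that comes to 21.2 kcal/mol. Going from electronic energy to enthalpy at B3LYP-D3(BJ)/def2-SVP in the gas phase moves the barrier, counted from the separated molecules, by 0.4 kcal/mol, which counts as about the same. Free energy then shows a barrier in free energy (harmonic, 1 atm) above the separated molecules at ωB97M-V/def2-TZVP//B3LYP-D3(BJ)/def2-SVP in the gas phase that comes to 35.3 kcal/mol. Going from electronic energy to free energy (harmonic, 1 atm) at B3LYP-D3(BJ)/def2-SVP in the gas phase raises the barrier, counted from the separated molecules, by 14.5 kcal/mol.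

Low modes after Grimme: each vibration's entropy lies between that of a harmonic oscillator and that of a free rotor, the softer the vibration the closer to the rotor, while zero-point energy and enthalpy stay harmonic. That treatment yields a barrier in free energy (low modes after Grimme, 1 atm) above the separated molecules at ωB97M-V/def2-TZVP//B3LYP-D3(BJ)/def2-SVP in the gas phase that comes to 35.8 kcal/mol. The standard state is the remaining switch, and it brings a barrier in free energy (harmonic, 1 M) above the separated molecules at ωB97M-V/def2-TZVP//B3LYP-D3(BJ)/def2-SVP in the gas phase that comes to 33.4 kcal/mol. Combined with the low modes, the switch brings a barrier in free energy (low modes after Grimme, 1 M) above the separated molecules at ωB97M-V/def2-TZVP//B3LYP-D3(BJ)/def2-SVP in the gas phase that comes to 33.9 kcal/mol.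

Now the same geometries with other methods. The barrier in electronic energy above the separated molecules in the gas phase, always with the saddle point and the minima on both sides as optimised at B3LYP-D3(BJ)/def2-SVP, comes to 9.9 kcal/mol at B3LYP-D3(BJ)/def2-SVP, 18.5 kcal/mol at B3LYP/6-31G(d), 17.9 kcal/mol at B3LYP-D3(BJ)/def2-TZVP, 18.3 kcal/mol at ωB97X-D/6-311+G(d,p) and 20.8 kcal/mol at ωB97M-V/def2-TZVP. Against the geometry's own numbers, in electronic energy in the gas phase, the change from B3LYP-D3(BJ)/def2-SVP to B3LYP/6-31G(d)//B3LYP-D3(BJ)/def2-SVP raises the barrier, counted from the separated molecules, by 8.6 kcal/mol. Next, in electronic energy in the gas phase, the change from B3LYP-D3(BJ)/def2-SVP to B3LYP-D3(BJ)/def2-TZVP//B3LYP-D3(BJ)/def2-SVP raises the barrier, counted from the separated molecules, by 8.1 kcal/mol. Then, in electronic energy in the gas phase, the change from B3LYP-D3(BJ)/def2-SVP to ωB97X-D/6-311+G(d,p)//B3LYP-D3(BJ)/def2-SVP raises the barrier, counted from the separated molecules, by 8.4 kcal/mol.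

Finally, where the step leads. The path ends with a -45.8 kcal/mol reaction energy in electronic energy between the minima at the two ends of the path at ωB97M-V/def2-TZVP//B3LYP-D3(BJ)/def2-SVP in the gas phase. The optimisation itself returns a -53.7 kcal/mol reaction energy in electronic energy between the minima at the two ends of the path at B3LYP-D3(BJ)/def2-SVP in the gas phase. The separate molecules give a -52.8 kcal/mol reaction energy in electronic energy between the separate, relaxed molecules of the two sides at ωB97M-V/def2-TZVP//B3LYP-D3(BJ)/def2-SVP in the gas phase. The blind forecast of -31.0 kcal/mol for the reaction energy in electronic energy between the separate, relaxed molecules of the two sides at ωB97M-V/def2-TZVP//B3LYP-D3(BJ)/def2-SVP in the gas phase came out 21.8 kcal/mol too high.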